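Look first at what sits on the reacting atoms of `C[CH:2](N)[NH:7][CH:3](C)[NH2:9]`. C2 carries a methyl group, an amino group and the hydrogen H2. C3 carries a methyl group, a hydrogen and the amino nitrogen N9. The two carbons are joined through N7, which bears one hydrogen of its own. What has to happen to reach `C/[C:2](N)=[NH+:7]\[CH-:3]C` and `[NH3:9]`? C3-N9 breaks, C2-H2 breaks, and N9-H2 forms, so that N9 leaves as ammonia with a hydrogen taken from the other carbon. In the drawn product C2-N7 rises to a double bond, N7 bears a positive formal charge and C3 a negative one. Count the atoms that take part: H2, C2, N7, C3 and N9 make a ring of five atoms at the transition state.

What would you expect from the structures alone? A forecaster who saw no number reasoned as follows. The forecaster argued that the charged fragment should lie well above the neutral reactant in energy, so the transition state should come late. It reasoned that a ring of only five atoms would force a bent route for the hydrogen, and that H2 would leave a saturated carbon with nothing but a methyl group, an amino group and N7 beside it, so the barrier should be high. On the sequence, the forecaster thought that the nitrogen atoms on the chain could push electron density toward C3 as N9 departs, so the cleavage of C3-N9 should run ahead of the making of N9-H2. The forecaster concluded that the path would therefore pass through a stage of carbon-nitrogen cleavage and then a stage of hydrogen transfer, over a single saddle point.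

Now follow the path from the reactant end. Two conventions before you start. On the energies, barriers are counted from the minimum at the reactant end of the path; unless something else is named they are given in electronic energy, in the gas phase, at B3LYP-D3(BJ)/def2-SVP. On the bonds, the bond orders are of Wiberg's kind, in the IAO basis and the charges are IAO charges.

Where do the three bonds stand at a point on the way up? Keep your eye on the distance from N9 to H2 and on the hold that C3 still has on N9: at 26% of the stretch of the path in which the bonds change the electronic energy at B3LYP-D3(BJ)/def2-SVP in the gas phase is 37.1 kcal/mol above the minimum at the reactant end of the path, with N9-H2 at 1.82 Å (bond order 0.09), C3-N9 at 1.93 Å (0.73), C2-H2 at 1.10 Å (0.84).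

How high is the top? The calculation gives a barrier of 66.0 kcal/mol in electronic energy above the minimum at the reactant end of the path at B3LYP-D3(BJ)/def2-SVP in the gas phase. On the same geometry the second level gives a barrier of 72.3 kcal/mol in electronic energy above the minimum at the reactant end of the path at ωB97M-V/def2-TZVP//B3LYP-D3(BJ)/def2-SVP in the gas phase. On the height, the blind forecast of 48.0 kcal/mol for the barrier in electronic energy above the minimum at the reactant end of the path at B3LYP-D3(BJ)/def2-SVP in the gas phase came out 18.0 kcal/mol too low. On the place of the saddle point, the blind forecast that the transition state would be late holds: judged by how far the bond changes have come, the transition state is late.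

Next, look at the product end of the stretch and ask where H2 now belongs and what is left between C3 and N9: at 99% of the stretch of the path in which the bonds change the electronic energy at B3LYP-D3(BJ)/def2-SVP in the gas phase is 49.8 kcal/mol above the minimum at the reactant end of the path, with N9-H2 at 1.04 Å (bond order 0.86), C3-N9 at 2.54 Å (0.04), C2-H2 at 2.08 Å (0.07).

What of the hydrogen itself, which has to let go of one atom and take hold of another? The calculation finds that along the path N9-H2 and C2-H2 change together. On the sequence of cleavage and transfer, the blind forecast that C3-N9 would change before N9-H2 along the path has the numbers leaning for it: the bond orders on the way up put C3-N9 ahead, though the lead is not wide enough on every measure for a firm call. On the shape of the path as a whole, the forecast that the path would run in two stages does not hold: along the path the bonds change in one stage.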